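The forecaster pictured a six-membered cyclic transition state on seeing the two structures. I start from the same drawings. One molecule is `[CH2:5]=[N:2][CH3:6]`, the other is `[CH2:1]=[N:7]N`, and the product is `[CH2:6]=[N:2][CH2:5][N:7]([CH3:1])N`. To fix the names: partner A is `[CH2:5]=[N:2][CH3:6]`, which bears N2, H6, C5 and C6, and partner B is `[CH2:1]=[N:7]N`, which bears C1 and N7.

I read the changes off the drawings. C6-H6 breaks. C1-H6 forms. N7-C5 forms. Inside partner A the double bond moves across N2. C5-N2 drops to a single bond. C6-N2 rises to a double bond. In partner B, C1-N7 drops to a single bond. I count the ring: C1, H6, C6, N2, C5, N7. Six atoms. Good.

Now the forecaster's reasoning on the barrier. The forecaster reasoned that the amino group pushes density into the hydrazone double bond. It reasoned that C1 should therefore accept the hydrogen readily and that N7 should keep a lone pair able to attack C5. The forecaster thought the methyl hydrogen next to N2 acidic in character, and it thought C5 electrophilic. This match of roles was expected to make the step cheaper than an ene reaction of unactivated all-carbon partners. The forecaster reasoned that a hydrogen shift through such a ring would still cost distortion and a pi bond along the way.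

On the geometry, the forecaster expected H6 to be roughly midway but still closer to C6. It reasoned that the new bond between the two heavy atoms should be long at the saddle point, since hydrogen transfer and heavy-atom bonding would progress side by side. The forecaster judged breaking and making to be partial and balanced, and it concluded that the transition state would be central.

That is the forecast. Now the calculation. I take geometry before energy. The calculation gives 1.31 Å for C1-H6 and 2.14 Å for N7-C5 and 1.48 Å for C6-H6 at the transition state. It thus puts H6 closer to C1, so the guess that H6 would still be closer to C6 does not hold. For reference, it gives C6-H6 at 1.10 Å at the reactant end of the path, and N7-C5 at 1.45 Å at the product end of the path. The saddle point has a single imaginary frequency of 1123i cm-1. I ask what moves in that mode. In the calculation, C6-H6 makes up 53% of the stretching of the three forming and breaking bonds in the imaginary mode, and C1-H6 makes up 46% of the stretching of the three forming and breaking bonds in the imaginary mode. By the same analysis, N7-C5 makes up 1% of the stretching of the three forming and breaking bonds in the imaginary mode.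

How far has each bond come? A word on definitions: the charges are IAO charges and the bond orders are of Wiberg's kind, in the IAO basis, at B3LYP-D3(BJ)/def2-SVP. By the calculation, C6-H6 stands at 60% of its change in bond order at the transition state, and C1-H6 stands at 58% of its change in bond order. By the same count, N7-C5 stands at 39% of its change in bond order. Averaging is done for me: the calculation finds that the three forming and breaking bonds have made 52% of their change in bond order on average. It also gives a synchronicity of 0.87 at the transition state. And the shape of the path: the path runs in one stage.

Does charge pass between the partners? The calculation gives a net charge of 0.00 e on partner A at the transition state and a net charge of 0.00 e on partner B at the transition state. On the frontier orbitals, it finds that the gap from the HOMO of partner B to the LUMO of partner A at B3LYP-D3(BJ)/def2-SVP, 6.0 eV, is smaller than the gap from the HOMO of partner A to the LUMO of partner B at B3LYP-D3(BJ)/def2-SVP, 7.1 eV.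

Now I need energies. The convention: what follows is electronic energy at ωB97M-V/def2-TZVP on geometries from B3LYP-D3(BJ)/def2-SVP in the gas phase wherever nothing else is named, with each barrier counted from the complex of the two partners. The calculation gives a barrier of 44.7 kcal/mol in electronic energy above the complex of the two partners at ωB97M-V/def2-TZVP//B3LYP-D3(BJ)/def2-SVP in the gas phase. The other end of the path comes with a reaction energy of -8.7 kcal/mol in electronic energy between the minima at the two ends of the path at ωB97M-V/def2-TZVP//B3LYP-D3(BJ)/def2-SVP in the gas phase. Where does the cost sit? In the calculation, the 45.6 kcal/mol of electronic energy to distort partner A, the 13.1 kcal/mol of electronic energy to distort partner B and the electronic interaction energy of -24.7 kcal/mol between them add up to the barrier of 34.0 kcal/mol in electronic energy above the separated molecules at B3LYP-D3(BJ)/def2-SVP in the gas phase.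

Now the verdicts, one at a time. On the height: the blind forecast of 31.0 kcal/mol for the barrier in electronic energy above the complex of the two partners at ωB97M-V/def2-TZVP//B3LYP-D3(BJ)/def2-SVP in the gas phase came out 13.7 kcal/mol too low. On the breaking bond: the blind forecast of 1.38 Å for C6-H6 at the transition state came out 0.10 Å too short, which counts as a hit. On the heavy-atom bond: the forecast of 2.05 Å for N7-C5 came out 0.09 Å too short, which counts as a hit. On the place of the saddle point: the blind forecast that the transition state would be central holds: the saddle point is central.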